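`CC[C:6](=[O:8])[N:4](C)[SiH:5](C)C`

Si5-O8 has to be made and Si5-N4 has to be broken in this step: `CC[C:6](=[O:8])[N:4](C)[SiH:5](C)C>>CC/[C:6]([O:8][SiH:5](C)C)=[N:4]\C`.

The step drawn here, read from left to right, is a 1,3-shift of a silyl group from nitrogen to oxygen.

What is the reactant? It is an amide of propanoic acid. C6 carries an ethyl group, a double bond to O8 and a single bond to N4.

What sits on the nitrogen? N4 carries a methyl group beside the silyl group, whose silicon Si5 bears one hydrogen and two methyl groups.

What is new in the product? O8 now bears the silyl group, C6-O8 drops to a single bond, and N4-C6 rises to a double bond. N4 is left with its methyl group and that double bond.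

Both barriers are electronic energies in the gas phase, counted from the reactant at its lowest located minimum, on geometries from B3LYP-D3(BJ)/def2-SVP.

17.5 kcal/mol at B3LYP-D3(BJ)/def2-SVP, 16.8 kcal/mol at B3LYP-D3(BJ)/def2-TZVP: this step's barrier moves by -0.7 kcal/mol between the two.

The 185 steps of its class computed alike show -0.5 kcal/mol in the median for that change, eight of ten between -0.9 kcal/mol and -0.2 kcal/mol: this step lies inside that span.

In eight of ten or more of these steps the class's median, added to the barrier at B3LYP-D3(BJ)/def2-SVP, gave the barrier at B3LYP-D3(BJ)/def2-TZVP to within 0.4 kcal/mol: on a next step of the class computed alike allow for that much.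

Taken as it is, this step's barrier at B3LYP-D3(BJ)/def2-SVP misses the one at B3LYP-D3(BJ)/def2-TZVP by 0.7 kcal/mol; once the median is added the distance is 0.2 kcal/mol (the sum: 17.0 kcal/mol): within the allowance.

This step belongs to the 185 steps counted.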